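`FC(F)[C:9]#[N+:6][S-:5].N#CC[N:4]=[CH2:3]`

One group is all that separates these two reactions: N4 of the partner carries a cyanomethyl group in `C=NCC#N` and a trifluoromethyl group in `C=NC(F)(F)F`. Both meet the same molecule, `FC(F)C#[N+][S-]`. Drawn with labels, the cyanomethyl reaction is `FC(F)[C:9]#[N+:6][S-:5].N#CC[N:4]=[CH2:3]>>N#CC[N:4]1[C:9](C(F)F)=[N:6][S:5][CH2:3]1`, and the trifluoromethyl reaction is `FC(F)[C:9]#[N+:6][S-:5].FC(F)(F)[N:4]=[CH2:3]>>FC(F)[C:9]1=[N:6][S:5][CH2:3][N:4]1C(F)(F)F`. The product of the cyanomethyl reaction is `N#CCN1CSN=C1C(F)F`. It holds a five-membered ring.

Reading the labels, C9-N4 forms, S5-C3 forms, C9-N6 drops from a triple to a double bond, and N4-C3 drops to a single bond. The varied group stands directly on N4, an atom that gains a bond in this step. Its neighbour C3 gains the other new bond, to S5. The drawings end there, and a careful reader has to ask what they leave open. Does the barrier change at all, and in which direction? What happens to C9-N4 at the saddle point, the bond on the substituted atom itself? What happens to S5-C3, one atom further out? Where does each step end?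

The barrier comes up for checking now. What follows is electronic energy at ωB97M-V/def2-TZVP on geometries from B3LYP-D3(BJ)/def2-SVP in the gas phase wherever nothing else is named, with each barrier counted from the separated molecules. In this calculation, from the trifluoromethyl member to the cyanomethyl member the barrier in electronic energy above the separated molecules at ωB97M-V/def2-TZVP//B3LYP-D3(BJ)/def2-SVP in the gas phase goes up by 2.1 kcal/mol, from 0.6 kcal/mol to 2.7 kcal/mol. How far does that hang on the energy method? Beside those two values stand the barriers from the geometry method: the barrier in electronic energy above the separated molecules at B3LYP-D3(BJ)/def2-SVP in the gas phase for the trifluoromethyl member, -3.2 kcal/mol, and that for the cyanomethyl member, -2.5 kcal/mol, are about the same.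

An energy gap alone leaves the structures unseen. The saddle points come next, and they need one more convention: charges are IAO charges and bond orders are Wiberg bond orders in the IAO basis, at B3LYP-D3(BJ)/def2-SVP. On the bond at the substituted atom, C9-N4 at the transition state of the trifluoromethyl member, 2.14 Å, is longer than that bond at the transition state of the cyanomethyl member, 2.05 Å. And the second new bond, at the neighbouring C3? There, S5-C3 at the transition state of the cyanomethyl member, 2.82 Å, is longer than that bond at the transition state of the trifluoromethyl member, 2.63 Å. Where on the path do these two structures stand? The transition state is early in both members.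

Lengths are one kind of evidence; what of the charges on the reacting atoms? Take the atom that carries the change: the charge on N4 at the transition state of the cyanomethyl member, -0.24 e, is more positive than that at the transition state of the trifluoromethyl member, -0.33 e. At the sulfur end of the second new bond, the charge on S5 at the transition state of the trifluoromethyl member, 0.05 e, is more positive than that at the transition state of the cyanomethyl member, -0.02 e. At its carbon end, the charge on C3 at the transition state of the trifluoromethyl member, -0.10 e, and that at the transition state of the cyanomethyl member, -0.12 e, are about the same.

One question from the start remains: where does each step end? The reaction energy in electronic energy between the separate, relaxed molecules of the two sides at ωB97M-V/def2-TZVP//B3LYP-D3(BJ)/def2-SVP in the gas phase for the cyanomethyl member, -55.4 kcal/mol, is lower than that for the trifluoromethyl member, -52.7 kcal/mol.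

Does the barrier go along with the C9-N4 distance at the transition state?

In this pair the lower barrier in electronic energy above the separated molecules at ωB97M-V/def2-TZVP//B3LYP-D3(BJ)/def2-SVP in the gas phase goes with the longer C9-N4 distance at the transition state.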